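`c1ccc([NH2+:7][BH3-:5])cc1.C/[CH:1]=[N:2]/C`

H7-N2 and H5-C1 have to form, and H7-N7 and B5-H5 have to break, in the reaction `c1ccc([NH2+:7][BH3-:5])cc1.C/[CH:1]=[N:2]/C>>c1ccc([NH:7][BH2:5])cc1.C[CH2:1][NH:2]C`. The step drawn here, read from left to right, is a transfer of two hydrogens from an amine borane to an imine. In the amine borane `c1ccc([NH2+:7][BH3-:5])cc1`, N7 carries the phenyl ring, H7 and one further hydrogen, while B5 carries H5 and two further hydrogens. The drawing puts a formal positive charge on N7 and a formal negative charge on B5. In the imine `C/[CH:1]=[N:2]/C`, C1 and N2 are joined by a double bond; C1 carries a methyl group and one hydrogen, and N2 carries a methyl group.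

On the right of the arrow, the amine `C[CH2:1][NH:2]C` holds the former H7 on N2 and the former H5 on C1, and C1-N2 drops to a single bond. The other product, `[BH2:5][NH:7]c1ccccc1`, keeps neither of these two hydrogens, and as drawn it bears no formal charges. B5 and N7 stay joined on both sides of the arrow. Each of the two hydrogens has a new partner: H7 passes from one nitrogen to another, H5 from boron to carbon. The account below follows the path from the amine borane and the imine towards these products.

Unless something else is named, an energy here is an electronic energy at B3LYP-D3(BJ)/def2-SVP in the gas phase, and a barrier is counted from the complex of the two partners. By bond order is meant the Wiberg bond order in the IAO basis, by charge the IAO charge. The atoms to watch are H7 and H5, each with its old and its new partner. 3% into the stretch of the path in which the bonds change, the electronic energy at B3LYP-D3(BJ)/def2-SVP in the gas phase stands at 9.2 kcal/mol above the complex of the two partners; H7-N2 is 1.57 Å long (bond order 0.20), H5-C1 is 2.30 Å long (0.02), H7-N7 is 1.07 Å long (0.69), B5-H5 is 1.22 Å long (0.95).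

Where does the transition state lie? The transition state lies at 31% of the stretch of the path in which the bonds change, and judged by how far the bond changes have come, the transition state is early. How high does the energy stand there? The step faces a barrier in electronic energy above the complex of the two partners at B3LYP-D3(BJ)/def2-SVP in the gas phase that comes to 18.4 kcal/mol. Beside it stands a barrier in electronic energy above the complex of the two partners at ωB97M-V/def2-TZVP//B3LYP-D3(BJ)/def2-SVP in the gas phase that comes to 21.8 kcal/mol.

Do H7 and H5 move together or one after the other? Along the path H7-N2 changes before H5-C1, and along the path H7-N7 changes before B5-H5. For H7, H7-N2 reaches half of its change at 24% of the stretch of the path in which the bonds change, and H7-N7 reaches half of its change at 23% of that stretch. For H5, H5-C1 reaches half of its change at 63% of that stretch, and B5-H5 reaches half of its change at 61% of that stretch. On the count of stages, the path has a single stage.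

The bond to look at next is H5-C1. 77% into the stretch of the path in which the bonds change, the electronic energy at B3LYP-D3(BJ)/def2-SVP in the gas phase stands at 2.7 kcal/mol below the complex of the two partners; H7-N2 is 1.02 Å long (bond order 0.86), H5-C1 is 1.24 Å long (0.73), H7-N7 is 1.93 Å long (0.05), B5-H5 is 1.74 Å long (0.19). The point at 77% of that stretch is not the path's end: its energy stands 19.3 kcal/mol above the minimum at the product end of the path. The step carries a reaction energy of -22.0 kcal/mol in electronic energy between the minima at the two ends of the path at B3LYP-D3(BJ)/def2-SVP in the gas phase.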